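`C[N:1]([N:7]=[CH2:2])[CH:3]=O`

On N1 of the reactant sit three groups: a methyl group, a formyl group attached through its carbon C3, and N7, which in turn carries the methylene end C2 by a double bond; the step as drawn is `C[N:1]([N:7]=[CH2:2])[CH:3]=O>>C[N-:1][N+:7]([CH:3]=O)=[CH2:2]`. Steps of two public data sets, computed anew, with the same pattern of forming, breaking and order-changing bonds between the same elements make up its class. The reactant is a hydrazone of formaldehyde, an open chain with no ring, and a single bond joins its two nitrogen atoms. N1 is also the nitrogen of a formamide unit, in which C3 bears one hydrogen and a doubly bonded oxygen. As drawn, N1 has three neighbours and N7 has two, N1 and C2, and neither nitrogen carries a formal charge. Between the two drawings one bond forms and one breaks, and C3 is an atom of both. C3-N7 forms. N1-C3 breaks. The formyl group therefore passes from N1 to the adjacent N7, across the single bond between the two nitrogen atoms, and that bond is present on both sides of the reaction. Within the migrating group, the hydrogen and the oxygen remain on C3. No hydrogen atom changes its place, and no atom enters or leaves, so reactant and product are isomers. The product is an azomethine imine, and what is new in it is the bond from N7 to the formyl carbon: N7 now bears three neighbours and a formal positive charge, while N1 bears the methyl group, its bond to N7 and a formal negative charge. In both drawings a double bond joins C2 and N7. Both barriers are electronic energies in the gas phase, counted from the minimum at the reactant end of the path, on geometries from B3LYP-D3(BJ)/def2-SVP. Between M06-2X/def2-TZVP and ωB97M-V/def2-TZVP this step's barrier moves by +0.5 kcal/mol: from 55.6 kcal/mol to 56.1 kcal/mol. The class's own record, 59 steps computed alike: a median move of -0.1 kcal/mol, eight of ten from -1.8 kcal/mol to +0.6 kcal/mol: this step lies inside that span. Between M06-2X/def2-TZVP and ωB97M-V/def2-TZVP the class's median move is small, -0.1 kcal/mol: on a next step of this class computed alike it is the allowance that counts: 1.7 kcal/mol around the barrier at M06-2X/def2-TZVP with the median added, as in eight of ten or more of these steps. This step's own sum, 55.5 kcal/mol, misses its barrier at ωB97M-V/def2-TZVP by 0.6 kcal/mol: within the allowance; taken as it is, the barrier at M06-2X/def2-TZVP misses that at ωB97M-V/def2-TZVP by 0.5 kcal/mol; this step is one of the 59 steps counted.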